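Start with what you can read off the drawing. Here is the ethyl member: `O=C1CC[N+:6](=[CH2:4])[N-:2]1.CC[C:3]#[C:9]C>>CC[C:3]1=[C:9](C)[N:2]2C(=O)CC[N:6]2[CH2:4]1`. The ring molecule `[CH2:4]=[N+:6]1CCC(=O)[N-:2]1` has a methylene end, C4, on the formally positive N6, and its formally negative N2 stands next to the carbonyl group. The alkyne carries a methyl group on C9 and an ethyl group on C3. For the second member you change that one group: `C[C:9]#[C:3]OC` has a methoxy group on C3. Where does the change sit, then? Right on an atom that gains a bond. Two bonds form, C4-C3 and N2-C9. In the drawing C4-N6 drops to a single bond, and C3-C9 goes from triple to double.

What would you expect from the structures alone? The forecaster reasoned that the ethyl alkyne was almost symmetric in its electron distribution. The forecaster thought that the oxygen lone pair would feed electron density to C9 and leave C3 comparatively poor. It reasoned that the anionic N2 would then meet an electron-rich C9, a mismatched sense. The forecaster judged that the raised occupied orbital would help little, with its larger coefficient on the wrong carbon for C4. The forecaster concluded that the ethyl member would have the lower barrier and that a gap would separate it from the methoxy member.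

The level is ωB97M-V/def2-TZVP//B3LYP-D3(BJ)/def2-SVP in the gas phase, the energies are given in electronic energy and a barrier is counted from the separated molecules, unless something else is named. On the order of the two members, the blind forecast that the ethyl member would have the lower barrier does not hold: the barrier in electronic energy above the separated molecules at ωB97M-V/def2-TZVP//B3LYP-D3(BJ)/def2-SVP in the gas phase for the ethyl member, 10.9 kcal/mol, is higher than that for the methoxy member, 9.3 kcal/mol. The blind forecast of 2.5 kcal/mol for the gap by which the ethyl member would lie below the other, both barriers taken in electronic energy above the separated molecules at ωB97M-V/def2-TZVP//B3LYP-D3(BJ)/def2-SVP in the gas phase, came out 4.1 kcal/mol too large.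

So what does the swap do to the barrier? Going from ethyl to methoxy, the barrier in electronic energy above the separated molecules at ωB97M-V/def2-TZVP//B3LYP-D3(BJ)/def2-SVP in the gas phase of the methoxy member lies 1.6 kcal/mol below that of the ethyl member. For comparison, the barrier in electronic energy above the separated molecules at B3LYP-D3(BJ)/def2-SVP in the gas phase for the ethyl member, 6.1 kcal/mol, is higher than that for the methoxy member, 4.7 kcal/mol.

Now look at each transition state. By bond order is meant the Wiberg bond order in the IAO basis, by charge the IAO charge, at B3LYP-D3(BJ)/def2-SVP. The transition state is early in both members. Take the new bonds one at a time: C4-C3 forms at the atom that bears the changed group, and N2-C9 forms at its neighbour. How far has each come, and what sits on the atoms of the ring molecule? The two members are about the same in the share of its change in bond order that C4-C3 has made, the share of its change in bond order that N2-C9 has made, the charge on C4 and the charge on N2, all at the transition state.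

Where does the step end? The reaction energy in electronic energy between the separate, relaxed molecules of the two sides at ωB97M-V/def2-TZVP//B3LYP-D3(BJ)/def2-SVP in the gas phase for the methoxy member, -64.7 kcal/mol, is lower than that for the ethyl member, -58.1 kcal/mol.

Back at the transition states, look at C3 itself: the charge on C3 at the transition state of the ethyl member, -0.11 e, is more negative than that at the transition state of the methoxy member, 0.07 e. Then its neighbour: the charge on C9 at the transition state of the methoxy member, -0.09 e, is more negative than that at the transition state of the ethyl member, 0.00 e. Does the charge on C9 go along with the barrier here?

In this pair the lower barrier in electronic energy above the separated molecules at ωB97M-V/def2-TZVP//B3LYP-D3(BJ)/def2-SVP in the gas phase goes with the more negative charge on C9 at the transition state.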